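A methoxy group, hydroxyl groups and a methyl group sit on or beside the two reacting carbons of `C[O:1][C@@H:5](O)[C@H:8](C)[OH:4]>>C[O:1][C@H:8](C)[CH:5](O)[OH:4]`.

A class here gathers steps in which the same bonds change; in this step two carbon-oxygen bonds form and two carbon-oxygen bonds break; its fellow members are steps that start from one molecule, from two public data sets, recomputed here.

For the class it counts which bonds change and which of them share an atom, nothing else in the molecule; no member has more than 9 non-hydrogen atoms.

Start with the reactant: a short chain of three carbons, neutral, with oxygen on two of them. C5 is a hemiacetal carbon. It carries O1, which in turn carries a methyl group, and it also carries an unlabelled hydroxyl group and one hydrogen. Its neighbour C8 carries the hydroxyl oxygen O4, a methyl group and one hydrogen. Both carbons are drawn as stereocentres. The methyl group on O1 marks that oxygen, so the change can be read straight off the two drawings: O1 and O4 trade carbons. C5-O1 breaks and C8-O4 breaks. C5-O4 forms and C8-O1 forms. At the saddle point the reacting atoms form a ring of four atoms. The product, `C[O:1][C@H:8](C)[CH:5](O)[OH:4]`, is new in two places: C8 now bears the methoxy group beside its methyl group, and C5 now bears two hydroxyl groups and one hydrogen, and is no longer drawn as a stereocentre.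

Both barriers are electronic energies in the gas phase, counted from the minimum at the reactant end of the path, on geometries from B3LYP-D3(BJ)/def2-SVP.

This step's barrier is 82.1 kcal/mol at B3LYP/def2-SVP and 81.7 kcal/mol at B3LYP-D3(BJ)/def2-SVP: it moves by -0.4 kcal/mol.

That move has a median of -0.3 kcal/mol in its class (127 steps computed alike) and runs from -0.6 kcal/mol to 0.0 kcal/mol in eight of ten: this step lies inside that span.

In the median the class hardly moves, by -0.3 kcal/mol: what matters is the allowance; the barrier at B3LYP-D3(BJ)/def2-SVP of a next step computed alike is estimated by its barrier at B3LYP/def2-SVP with the class's median added, give or take 0.3 kcal/mol: it held in eight of ten or more of these steps.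

This step's own barriers, 82.1 kcal/mol at B3LYP/def2-SVP and 81.7 kcal/mol at B3LYP-D3(BJ)/def2-SVP, differ by 0.4 kcal/mol; adding the median gives 81.8 kcal/mol and leaves 0.1 kcal/mol: within the allowance.

This step is one of the 127 steps counted.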